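`CCC(=O)/[C:8](=[CH:3]/[CH-:10][N+:2](C)=[CH2:1])[CH3:4]`

How does the hydrogen H4 get from C4 to C1 in `CCC(=O)/[C:8](=[CH:3]/[CH-:10][N+:2](C)=[CH2:1])[CH3:4]>>CCC(=O)[C:8](/[CH:3]=[CH:10]\[N:2](C)[CH3:1])=[CH2:4]`, and what does the energy do on the way?

Good question. Let us begin with what the drawing tells us, and start at H4. It sits on C4, a methyl group attached to C8. Besides that methyl group, C8 carries a ketone carbonyl that also bears an ethyl group, and C8 is drawn with a double bond to C3. Carbon C3 bears one hydrogen and is joined to C10, which also bears one hydrogen and carries the formal negative charge. Next to C10 stands N2 with the formal positive charge. N2 holds a methyl group of its own and the methylene carbon C1, drawn with a double bond to nitrogen. So the giving carbon C4 and the receiving carbon C1 stand at the two ends of one chain: C4, C8, C3, C10, N2, C1.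

Now compare the two sides of the drawing. H4-C1 forms and H4-C4 breaks. On the right-hand side, C4-C8 rises to a double bond and C3-C10 rises to a double bond, while C8-C3 drops to a single bond and N2-C1 drops to a single bond. Both formal charges are gone from the drawing on that side.

As drawn, from left to right, this step is a [1,6] shift of hydrogen from a methyl group, cis to the dipole on the far carbon of the vinyl group, to the methylene end of a vinyl azomethine ylide, giving an N-methyl-1-aminodiene.

What remains is the energy along this path, and for that we need two conventions. The setting, unless another is named: electronic energy, B3LYP-D3(BJ)/def2-SVP, the gas phase, with a barrier measured from the minimum at the reactant end of the path. By bond order is meant the Wiberg bond order in the IAO basis, by charge the IAO charge.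

Where does the transition state lie? The transition state lies at 44% of the stretch of the path in which the bonds change.

How high is that transition state? The calculation finds a 4.7 kcal/mol barrier above the minimum at the reactant end of the path, in electronic energy at B3LYP-D3(BJ)/def2-SVP in the gas phase. Beside it stands a 6.7 kcal/mol barrier above the minimum at the reactant end of the path, in electronic energy at ωB97M-V/def2-TZVP//B3LYP-D3(BJ)/def2-SVP in the gas phase.

Is this transition state early or late? Early or late is judged here by the bond orders: on average the two forming and breaking bonds have come 39% of their way at the transition state (early under 40%, late over 60%), which makes it early; the place on the way, in per cent of the stretch, is a second measure. Along the path the bonds change in one stage.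

Now turn to H4 and its two carbons, C4 and C1: at 52% of the stretch of the path in which the bonds change, the electronic energy at B3LYP-D3(BJ)/def2-SVP in the gas phase is 3.0 kcal/mol above the minimum at the reactant end of the path, with H4-C1 at 1.33 Å (bond order 0.56), H4-C4 at 1.42 Å (0.38). Stay with the same three atoms, H4, C1 and C4, at the next point: at 94% of that stretch the energy is -10.6 kcal/mol, with H4-C1 at 1.11 Å (bond order 0.88), H4-C4 at 1.92 Å (0.06).

From the point at 94% of that stretch the energy has 5.1 kcal/mol yet to fall to the minimum at the product end of the path. The step has a -15.7 kcal/mol reaction energy between the minima at the two ends of the path, in electronic energy at B3LYP-D3(BJ)/def2-SVP in the gas phase.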